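A: Start at the reactant end, with every bond still as drawn. The molecule is `C/[CH:7]=[CH:6]/[CH2:5][O:2]/[CH:8]=[CH:9]/C(=O)C(F)(F)F`. The oxygen O2 joins a methylene carbon, C5, to a vinylic carbon, C8. On one side the chain runs C5, C6, C7, with a double bond between C6 and C7 and a methyl group on C7. On the other side C8 is doubly bonded to C9, and C9 carries the trifluoroacetyl group.

B: And the product?

A: `C[C@@H:7]([CH:6]=[CH2:5])[C@H:9](C(=O)C(F)(F)F)[CH:8]=[O:2]`. C9-C7 forms and O2-C5 breaks. C8-O2 rises to a double bond, giving an aldehyde, and C5-C6 rises to a double bond, giving a terminal vinyl group. C9-C8 drops to a single bond, and C6-C7 drops to a single bond.

B: Six atoms, then: O2, C5, C6, C7, C9, C8. What shape do they take at the transition state?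

A: The reacting atoms form a ring of six atoms there, a boat, with the trifluoroacetyl carbonyl group s-cis to the reacting C9-C8 double bond.

B: My questions are these. Do the breaking and the forming bond change together or one after the other? Where on the path does the transition state lie? How high is it?

A: Two conventions before any number. Bond orders are Wiberg bond orders in the IAO basis. Also, what follows is electronic energy at B3LYP-D3(BJ)/def2-SVP in the gas phase wherever nothing else is named, with each barrier counted from the minimum at the reactant end of the path.

B: Then pick a point on the way up and look at the two sigma bonds, the carbon-oxygen one and the carbon-carbon one.

A: In the calculation, at 25% of the stretch of the path in which the bonds change the electronic energy at B3LYP-D3(BJ)/def2-SVP in the gas phase is 25.6 kcal/mol above the minimum at the reactant end of the path, with C9-C7 at 2.63 Å (bond order 0.10), O2-C5 at 1.85 Å (0.54).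

B: Where is the top from there?

A: The transition state lies at 43% of the stretch of the path in which the bonds change. By the same measure, judged by how far the bond changes have come, the transition state is central.

B: And the height at that place?

A: The computed path has a barrier in electronic energy above the minimum at the reactant end of the path at B3LYP-D3(BJ)/def2-SVP in the gas phase that comes to 28.3 kcal/mol. A single-point energy on the same geometries yields a barrier in electronic energy above the minimum at the reactant end of the path at ωB97M-V/def2-TZVP//B3LYP-D3(BJ)/def2-SVP in the gas phase that comes to 35.0 kcal/mol.

B: Is there any intermediate between the two ends?

A: The path has a single stage.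

B: Now go to the end of the stretch. What do the same two distances look like, and where does the energy stand?

A: On the product side, at 100% of the stretch of the path in which the bonds change the electronic energy at B3LYP-D3(BJ)/def2-SVP in the gas phase is 9.8 kcal/mol above the minimum at the reactant end of the path, with C9-C7 at 1.73 Å (bond order 0.84), O2-C5 at 2.60 Å (0.02).

B: That leaves my first question, the sequence of the two sigma bonds.

A: The midpoints of the two changes are the thing to look at. O2-C5 reaches half of its change at 31% of the stretch of the path in which the bonds change, and C9-C7 reaches half of its change at 65% of that stretch.

B: And as a verdict for the whole reaction?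

A: As for the sequence, along the path C9-C7 lags behind O2-C5.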